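Could you walk me through `C[N+:5](C)([C@@H:8](C1CCC1)[CH:6]=[CH2:3])[O-:1]>>C[N:5](C)[O:1][CH2:3]/[CH:6]=[CH:8]\C1CCC1`: how does O1 end up bonded to C3?

Gladly, and we will take it slowly. Let us begin at the reactant end of the path, with `[CH2:3]=[CH:6][C@H:8](C1CCC1)[N+:5](C)(C)[O-:1]`, where each bond stands as drawn. Read the structure outward from N5. This nitrogen carries a formal plus charge and four substituents: two methyl groups, the oxygen O1, which carries a formal minus charge, and the carbon C8. C8 in turn bears a hydrogen and a cyclobutyl group, a ring of four carbons, and it is joined to C6. C6 is doubly bonded to C3, the terminal methylene carbon. So the five atoms O1, N5, C8, C6 and C3 lie in one chain, with the two formal charges on neighbouring atoms.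

The step drawn here, read from left to right, is a [2,3]-Meisenheimer rearrangement of an allylic amine oxide.

Now compare the other side, `C[N:5](C)[O:1][CH2:3]/[CH:6]=[CH:8]\C1CCC1`. N5 is neutral there and still holds O1 and both methyl groups. O1 is now bonded to C3, and the double bond lies between C6 and C8, with the cyclobutyl group on C8. Reading the two sides against each other, C3-O1 forms and C8-N5 breaks. C3-C6 drops to a single bond, and C6-C8 rises to a double bond.

Two conventions come next. For the numbers ahead, what follows is electronic energy at B3LYP-D3(BJ)/def2-SVP in the gas phase, with each barrier counted from the minimum at the reactant end of the path, wherever nothing else is named. As for the bonds, the bond orders are of Wiberg's kind, in the IAO basis.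

Keep your eye on C3-O1 and C8-N5: at 2% of the stretch of the path in which the bonds change, the electronic energy at B3LYP-D3(BJ)/def2-SVP in the gas phase is 5.7 kcal/mol above the minimum at the reactant end of the path, with C3-O1 at 2.72 Å (bond order 0.04), C8-N5 at 1.65 Å (0.78).

How high is the top of the path? The climb comes out as a barrier that comes to 11.8 kcal/mol in electronic energy above the minimum at the reactant end of the path at B3LYP-D3(BJ)/def2-SVP in the gas phase. Right beside it stands a barrier that comes to 22.4 kcal/mol in electronic energy above the minimum at the reactant end of the path at ωB97M-V/def2-TZVP//B3LYP-D3(BJ)/def2-SVP in the gas phase.

Where does the transition state lie? 52% of the stretch of the path in which the bonds change lies before the transition state.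

How far have C3-O1 and C8-N5 changed at that point? At the transition state the two forming and breaking bonds stand, on average, at 45% of their change in bond order; under 40% counts as early and over 60% as late, so it is central; the per cent of the stretch measures something else, the place on the way.

Which of the two has come further there? At the transition state, C3-O1 is less advanced than C8-N5.

And do the two bonds change together, or one after the other? Along the path C3-O1 lags behind C8-N5. Bond by bond, C8-N5 has made half of its change by 38% of the stretch of the path in which the bonds change, and C3-O1 has made half of its change by 68% of that stretch.

Now look once more at C3-O1 and C8-N5: at 75% of the stretch of the path in which the bonds change, the electronic energy at B3LYP-D3(BJ)/def2-SVP in the gas phase is 8.4 kcal/mol above the minimum at the reactant end of the path, with C3-O1 at 1.85 Å (bond order 0.59), C8-N5 at 2.45 Å (0.15).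

At 75% of that stretch the path is not yet at its end: the energy there lies 26.8 kcal/mol above the minimum at the product end of the path. The calculation finds a -18.4 kcal/mol reaction energy in electronic energy between the minima at the two ends of the path at B3LYP-D3(BJ)/def2-SVP in the gas phase.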